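`CC(C)/[CH:6]=[S+:9]/[O-:5].CN(C)C(=O)[CH:3]=[CH2:4]>>CC(C)[C@@H:6]1[S:9][O:5][CH2:4][C@H:3]1C(=O)N(C)C`

`CC(C)/[CH:6]=[S+:9]/[O-:5].Clc1cccc([CH:3]=[CH2:4])c1>>CC(C)[C@@H:6]1[S:9][O:5][CH2:4][C@H:3]1c1cccc(Cl)c1`

Taken from left to right as drawn, the one reaction is a 1,3-dipolar cycloaddition of a sulfine (a thiocarbonyl oxide) to an alkene and so is the other.

The single change between the two reactions is the group on C3: a dimethylcarbamoyl group in the dimethylcarbamoyl member, a 3-chlorophenyl group in the 3-chlorophenyl member. On the left-hand side of each reaction stand two molecules. One is the same sulfine in both members, with an isopropyl group on C6, a double bond C6-S9 and an oxygen O5 bonded to S9; S9 carries a formal positive charge and O5 a formal negative one. The other is a monosubstituted alkene, with C3 doubly bonded to the methylene carbon C4. On the right-hand side of each reaction stands one neutral molecule, a five-membered ring of C6, S9, O5, C4 and C3. This ring has two bonds that the left-hand side lacks: C6-C3 forms between the sulfine carbon and the substituted alkene carbon, and O5-C4 forms between the sulfine oxygen and the methylene carbon. C6-S9 drops to a single bond, and C3-C4 drops to a single bond. No link between two atoms is gone. The changed group sits directly on C3 on both sides, on an atom whose bonds change: on the left-hand side on an alkene carbon, on the right-hand side on a ring carbon bonded to C6 and C4. In the dimethylcarbamoyl member its carbonyl carbon is the atom bonded to C3, and that carbon carries the carbonyl oxygen and the nitrogen with its two methyl groups. In the 3-chlorophenyl member a benzene ring carbon is bonded to C3, and the chlorine stands meta to that carbon.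

Right-hand side less left-hand side, taken between the separate, relaxed molecules of the two sides: that is either member's reaction energy; the four reaction energies are electronic energies, computed for the gas phase; a difference of 1.0 kcal/mol or less is too close to call; above that, the lower reaction energy is the more negative or less positive one; the four numbers rest on the structures optimised at B3LYP-D3(BJ)/def2-SVP. For the reaction energy at M06-2X/def2-TZVP the calculation returns -37.1 kcal/mol for the dimethylcarbamoyl member and -34.5 kcal/mol for the 3-chlorophenyl member; the two differ by 2.6 kcal/mol, with the dimethylcarbamoyl member the lower. At ωB97M-V/def2-TZVP the reaction energy of the dimethylcarbamoyl member is -36.6 kcal/mol and that of the 3-chlorophenyl member -34.4 kcal/mol; the dimethylcarbamoyl member's reaction energy is the lower of the two, by 2.2 kcal/mol. On paper, the 3-chlorophenyl member's reaction forwards and the dimethylcarbamoyl member's backwards add up to an exchange, whose energy is the 3-chlorophenyl member's reaction energy less the dimethylcarbamoyl member's. Putting ωB97M-V/def2-TZVP in place of M06-2X/def2-TZVP shifts the dimethylcarbamoyl member's reaction energy by +0.5 kcal/mol and the 3-chlorophenyl member's by +0.1 kcal/mol; with its sign, the difference is +2.6 kcal/mol before and +2.2 kcal/mol after the change, 0.4 kcal/mol apart. From 376 reactions of this class 480 pairs were formed and counted: a reaction energy shifts by 0.6 kcal/mol in the median, a difference by 0.3 kcal/mol (sizes only); eight in ten differences change by 0.7 kcal/mol at most; for the 354 pairs that can be ranked at M06-2X/def2-TZVP, the ranking at ωB97M-V/def2-TZVP is the same in 334, reversed in none and too close to call in 20; this pair was itself counted. Looking ahead to the next pair of this class, the difference at M06-2X/def2-TZVP serves as the estimate at ωB97M-V/def2-TZVP, to within 0.7 kcal/mol eight times out of ten; the lower member stays the lower in 334 of 354 pairs that can be ranked; for a single reaction energy the median shift is 0.6 kcal/mol, two times the difference's 0.3 kcal/mol or more; what is measured is the change of level, not the error of either level. The rule, applied to this pair, misses by 0.4 kcal/mol, within the 0.7 kcal/mol allowed; the dimethylcarbamoyl member stays the lower member, at M06-2X/def2-TZVP and at ωB97M-V/def2-TZVP.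

How often such an estimate holds was counted on some computed cases of the class; for further cases it may hold less often.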